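`C[C:9](=O)[C@:2]1(C)[CH:1]=[CH:3][C:4](c2ccc(Cl)cc2)=[CH:7]1`

Two bonds carry this case: C9-C1 has to form and C9-C2 has to break, in this reaction: `C[C:9](=O)[C@:2]1(C)[CH:1]=[CH:3][C:4](c2ccc(Cl)cc2)=[CH:7]1>>C[C:9](=O)[C@H:1]1[C:2](C)=[CH:7][C:4](c2ccc(Cl)cc2)=[CH:3]1`.

As drawn, from left to right, this step is a [1,5]-sigmatropic shift of an acyl group around a cyclopentadiene ring.

What do you have on the left? You have a ring of five carbon atoms with two double bonds in it, and one ring atom that carries no hydrogen and belongs to neither double bond. That atom is C2. It bears a methyl group and an acetyl group, and C9 is the carbonyl carbon of that acetyl group. Walk round the ring from C2. You reach C1, which carries a hydrogen and is double-bonded to C3. Then comes C3, also with a hydrogen. Then comes C4, which carries the para-chlorophenyl group and is double-bonded to C7. C7 carries a hydrogen and is joined to C2 again. You can see that the aryl group sits on the ring carbon opposite the C1-C2 bond, and that C2 is a stereocentre with four different groups on it.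

What happens at the reacting atoms? C9-C2 breaks and C9-C1 forms, and the acetyl group ends up on the neighbouring ring carbon. Now look at the right side. C1 bears the acetyl group, keeps its hydrogen, and is now the ring atom outside both double bonds; the stereocentre of the product stands there. C2 keeps its methyl group and has become a member of a double bond.

The double bonds of the ring have to shift as well, and you can read each change off the two drawings. C2-C7 rises to a double bond. C3-C4 rises to a double bond. C1-C3 drops to a single bond. C4-C7 drops to a single bond. The para-chlorophenyl group stays on C4 throughout, and the carbonyl group of the acetyl stays intact.

So you have one bond made, one bond broken, and four ring bonds changing their order. How far along the path between these two structures does the saddle point lie?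

How far a bond has come means the share that it has made of its change in Wiberg bond order between the path's two ends; energies are electronic, at B3LYP-D3(BJ)/def2-SVP, in the gas phase, counted from the minimum at the reactant end of the path. 18.8 kcal/mol is the barrier, -2.9 kcal/mol the reaction energy. At the saddle point C9-C1 measures 1.94 Å (bond order 0.40) and C9-C2 measures 1.94 Å (bond order 0.41). There the two forming and breaking bonds have come 49% of their way on the mean; in its class, 97 steps computed alike, the median is 50% and eight of ten lie between 48% and 52%: this step lies at the lower edge of that span, within a point of its end. Up to a reaction energy of -1.7 kcal/mol, their median, these steps make up the half with the lower reaction energies, with saddle points at a median of 49%; the other half at 50%: within a point of each other: in this class the two halves do not part; this step is of the half with the lower reaction energies. Three classes computed alike, in the order of their median reaction energies, each with that median and with the median of how far the bonds have come at its saddle points: a 1,3-dipolar cycloaddition of a nitrile oxide to an alkene, 1,474 steps: -34.6 kcal/mol, 26%; a Wolff rearrangement, 96 steps: -23.2 kcal/mol, 40%; this step's class, 97 steps: -1.7 kcal/mol, 50%. In this step's class the bonds have come within 2 points of the class's median in eight of ten or more of the steps: so much to allow for on a next step of the class. At the more reliable ωB97M-V/def2-TZVP the median reaction energy for the 1,3-dipolar cycloaddition of a nitrile oxide to an alkene would be about -45 kcal/mol in place of -34.6 kcal/mol. At ωB97M-V/def2-TZVP the median reaction energy for the Wolff rearrangement would be about -33 kcal/mol in place of -23.2 kcal/mol.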